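The ring of atoms in which the bonds change is assembled from the two molecules of this reaction: `N#CC[N:4]=[N+:9]=[N-:1].COC[CH:6]=[CH2:2]>>COC[C@H:6]1[N:4](CC#N)[N:9]=[N:1][CH2:2]1`.

As drawn, from left to right, this step is a 1,3-dipolar cycloaddition of an azide to an alkene.

At the saddle point this ring has five atoms: N4, N9 and N1 of the azide, and C2 and C6 of the alkene. The azide is cyanomethyl azide, a chain of three nitrogen atoms. N4 is its substituted end, and it bears a methylene group that carries the cyano group. N9 is the central atom, drawn with a formal positive charge and doubly bonded to both neighbours. N1 is the free end, drawn with a formal negative charge and bonded to N9 alone. The alkene is allyl methyl ether, and its double bond joins C6 and C2. C6 bears one hydrogen and a methoxymethyl group; C2 is a methylene end. A methylene group separates the cyano group from N4, and another separates the ether oxygen from C6.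

Two bonds form in this step. N4-C6 forms between the substituted end of the azide and the substituted carbon of the alkene. N1-C2 forms between the free end of the azide and the methylene end. N4-N9 drops to a single bond, and C6-C2 drops to a single bond. N9-N1 is drawn as a double bond on both sides of the arrow.

New in the product is a ring of three nitrogen atoms and two carbon atoms, with no formal charge on any atom. N4 now bears the cyanomethyl group, N9 and C6. C6 now bears N4, C2, hydrogen and the methoxymethyl group, and it is a stereocentre, drawn in one configuration.

Both barriers count from the separated molecules, at B3LYP-D3(BJ)/def2-SVP in the gas phase, with geometries and harmonic frequencies of that level; in this class two molecules meet at the saddle point. Zero-point energy is what a molecule's vibrations keep at absolute zero; a barrier takes in its change from starting point to saddle point. The barrier goes from 6.6 kcal/mol in electronic energy to 8.1 kcal/mol with zero-point energy: by +1.5 kcal/mol. 470 reactions of the class are counted: their median correction is +1.1 kcal/mol, and four of five run from +0.9 kcal/mol to +1.4 kcal/mol. Adding 1.1 kcal/mol to the electronic barrier of each of these reactions gave the one with zero-point energy to within 0.3 kcal/mol in at least four cases in five: the margin to keep. For this reaction the sum is 7.7 kcal/mol, the computed barrier 8.1 kcal/mol: a gap of 0.4 kcal/mol, outside the margin. B3LYP-D3(BJ)/def2-SVP puts this step's electronic barrier too low: on the same geometries ωB97M-V/def2-TZVP gives 13.7 kcal/mol.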